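How high is the barrier of this step? I turn to the drawing before I touch any energy.

`[Pd+:4]<-1<-2(<-[CH2:6]=[CH2:1]1)([c:3]1ccc(c(S(NC(NC[C@@H]3SC(NC3=O)=O)=O)(=O)=O)c1)Cl)<-[P:5](C)(C)CC[P:2]2(C)C>>[Pd+:4]<-1<-2([CH2:6][CH2:1][c:3]13cc(S(=O)(NC(=O)NC[C@@H]1SC(=O)NC1=O)=O)c(Cl)cc3)<-[P:5](C)(CC[P:2]2(C)C)C`

The step is the shift of an aryl carbon from cationic palladium to a bound alkene. I read the aryl group on C3 first: it carries a chlorine and, on the neighbouring ring carbon, a sulfonylurea chain that ends in a thiazolidinedione ring. The origin of both energies and geometries is OrbMol v2 (a neural network potential). An arrow marks a ligand atom that lends electrons to the metal, and arrows from neighbouring carbons stand for one side-on hold. C1 and C6 are the carbons of ethene. In the starting complex Pd4 carries bis(dimethylphosphino)ethane. P5 and P2 close a chelate ring with Pd4, and each phosphorus carries methyl groups. As drawn, C3-C1 forms, Pd4-C1 breaks, C6-C1 drops from a double to a single bond, Pd4-C6 becomes a full single bond and Pd4-C3 loosens. In the end structure I trace a ring through Pd4, C6, C1 and C3. The tail on the aryl ring stays the same in both structures.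

What charge does the whole complex carry? The whole bears one positive charge, and the counterion was left out. Which atoms lie opposite each other on Pd4? On Pd4, C3 lies opposite P5 at the start and C6 opposite P2 at the end, and no rearranged form was examined. Where does the alkene lie at the start? At the start the alkene already lies near the plane of the other ligands, and the cost of turning it from an upright form is not counted. What becomes of C3 at the end? At the end C3 still fills a site on Pd4, and the drawing gives this looser hold as an arrow.

Now the shape, and I watch the new bond first. C3-C1 passes from 2.73 Å in the first minimum to 2.01 Å at the saddle point and to 1.52 Å in the second minimum. Then I turn to the carbons on the metal. In the first minimum Pd4-C3 is 2.06 Å, at the transition state 2.14 Å. At the transition state Pd4-C1 stands at 2.31 Å; it is 2.33 Å in the first minimum and 2.77 Å in the second minimum. Pd4-C6 runs from 2.11 Å in the transition structure to 2.07 Å in the second minimum. I check the old alkene pair. C6-C1 is 1.36 Å in the first minimum, 1.43 Å at the saddle and 1.53 Å in the second minimum. The chelate comes last. Pd4-P5 moves from 2.35 Å through 2.27 Å in the transition structure to 2.22 Å. Pd4-P2 is 2.27 Å in the first minimum, 2.31 Å in the transition state and 2.40 Å in the second minimum. The angle P5-Pd4-P2 is 85° in the first minimum, 86° in the transition state and 87° in the second minimum.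

OrbMol v2 aims to copy ωB97M-V/def2-TZVPD, and a small network taught at this level on like steps corrected the electronic energies. I take the energies in turn. The measure is gas-phase electronic energy, from the first minimum, except where stated. I read a barrier of 11.4 kcal/mol in electronic energy. The path was traced from a single starting conformer. I also note 12.2 kcal/mol as the free energy of activation at 298 K and one atmosphere (low modes treated after Grimme). The correction enters the electronic energy only, and the thermal terms are the potential's own. Now I look at the far side of the step. The second minimum sits 15.8 kcal/mol below the first in electronic energy. In free energy at 298 K, the end minus the start is -14.8 kcal/mol.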